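`C[C:8](C)=[N+:4]=[N-:2].C/[CH:1]=[CH:6]/CO`

C8-C6 and N2-C1 form on path 2, whereas C8-C1 and N2-C6 form on path 1. On both paths C8-N4 drops to a single bond, and the alkene bond C1-C6 drops to a single bond as well.

The atoms come from two molecules. The diazo compound `C[C:8](C)=[N+:4]=[N-:2]` carries two methyl groups on C8, and its chain ends in the terminal nitrogen N2, with N4 between the two. The alkene `C/[CH:1]=[CH:6]/CO` has a methyl group on C1 and a hydroxymethyl group on C6, and these two groups stand trans across the double bond. The two ends of that double bond differ, and the diazo compound can add to them in two orientations. Path 2 joins C8 to the carbon with the hydroxymethyl group: `C[C:8](C)=[N+:4]=[N-:2].C/[CH:1]=[CH:6]/CO>>C[C:8]1(C)[N:4]=[N:2][C@@H:1](C)[C@@H:6]1CO`. Path 1 joins C8 to the carbon with the methyl group: `C[C:8](C)=[N+:4]=[N-:2].C/[CH:1]=[CH:6]/CO>>C[C:8]1(C)[N:4]=[N:2][C@@H:6](CO)[C@@H:1]1C`. In each case N2 takes the other alkene carbon, and C8, N4, N2, C1 and C6 close a ring of five atoms.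

Several questions are open. How high is the barrier on each path? Within a path, how do the two new bonds compare at the transition state? And what, if anything, tells the two transition states apart?

In what follows, the charges are IAO charges and the bond orders are of Wiberg's kind, in the IAO basis, at B3LYP-D3(BJ)/def2-SVP. Path 2 builds a carbon-carbon bond at C6 and a carbon-nitrogen bond at C1. How do these two compare on the way to the saddle point? C8-C6 and N2-C1 are about equally far along at the transition state of path 2. Path 1 exchanges the partners: the carbon-carbon bond now forms at C1 and the carbon-nitrogen bond at C6. Asked of this pairing, the calculation finds that at the transition state of path 1, C8-C1 and N2-C6 are about equally far along. And where on the way from reactants to products do these saddle points stand? The transition state is early in both paths.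

Now the heights. Barriers are counted from the separated molecules; unless something else is named they are given in electronic energy, in the gas phase, at ωB97M-V/def2-TZVP//B3LYP-D3(BJ)/def2-SVP. In the calculation, the barrier in electronic energy above the separated molecules at ωB97M-V/def2-TZVP//B3LYP-D3(BJ)/def2-SVP in the gas phase on path 2, 14.1 kcal/mol, and that on path 1, 13.5 kcal/mol, are about the same. Expressed as a gap, the barrier in electronic energy above the separated molecules at ωB97M-V/def2-TZVP//B3LYP-D3(BJ)/def2-SVP in the gas phase of path 1 and that of path 2 lie 0.6 kcal/mol apart, which counts as about the same. As to a verdict, path 1 and path 2 lie too close to name a winner.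

What of the forming bonds and the diazo atoms, with the two saddle points laid side by side? The two paths are about the same in the mean share of their change in bond order that the two forming bonds have made, the charge on C8, the charge on N2 and the synchronicity, all at the transition state. The alkene carbons are the atoms that exchange partners between the paths, and their charges can be read path by path. The carbons of the former double bond bear -0.18 e on C6 at the transition state of path 2 and -0.15 e on C1. With the partners exchanged, the same two carbons bear -0.15 e on C1 at the transition state of path 1 and -0.17 e on C6.

The two paths end in different rings. In `C[C@@H:1]1[N:2]=[N:4][C:8](C)(C)[C@H:6]1CO` the hydroxymethyl group stands on the ring carbon bound to C8, and in `C[C@H:1]1[C@H:6](CO)[N:2]=[N:4][C:8]1(C)C` it stands on the ring carbon bound to N2. How do these two products compare in energy? The reaction energy in electronic energy between the separate, relaxed molecules of the two sides at ωB97M-V/def2-TZVP//B3LYP-D3(BJ)/def2-SVP in the gas phase on path 1, -45.1 kcal/mol, is lower than that on path 2, -43.7 kcal/mol. The barriers can also be read at the level of the optimised geometries, where the barrier in electronic energy above the separated molecules at B3LYP-D3(BJ)/def2-SVP in the gas phase on path 2, 10.5 kcal/mol, and that on path 1, 9.8 kcal/mol, are about the same.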